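What can be read off the drawings before any energy is asked for? The diene `[CH2:2]=[CH:6]/[CH:1]=[CH:5]\C#N` carries a cyano group on its terminal carbon C5, drawn cis across C1-C5, while its other terminus C2 is a plain methylene end. The alkene partner `[CH2:7]=[CH:8]C=O` carries an aldehyde group on C8, and C7 is again a methylene end. In the product `N#C[C@H:5]1[CH:1]=[CH:6][CH2:2][CH2:7][C@@H:8]1C=O` a six-membered ring has closed. The bonds C2-C7 and C5-C8 are new bonds. C6-C1 rises to a double bond. C2-C6, C1-C5 and C7-C8 each drop to a single bond. The cyano and aldehyde groups end up on neighbouring ring carbons. The path treated is the endo one, with the reacting atoms in a ring of six.

How high should the climb be? The forecaster reasoned that both partners are electron-poor, so that the usual help from a donor facing an acceptor would be weakened. It reasoned further that the cis cyano group would point inward in the reactive form of the diene and that this would cost energy. The forecaster thought that the placing of the two substituents side by side and the endo shape would give back some stabilisation. For the reaction energy, the forecaster expected a large release from trading two pi bonds for two sigma bonds, trimmed by the conjugation that both partners would give up and by the pressure expected between two adjacent substituents.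

A number means nothing until its terms are fixed: the level is ωB97M-V/def2-TZVP//B3LYP-D3(BJ)/def2-SVP in the gas phase and the energies are given in electronic energy, unless something else is named; a barrier is counted from the separated molecules. With these terms the saddle point stands at a barrier of 18.6 kcal/mol in electronic energy above the separated molecules at ωB97M-V/def2-TZVP//B3LYP-D3(BJ)/def2-SVP in the gas phase. On the height of the climb, the blind forecast of 22.0 kcal/mol for the barrier in electronic energy above the separated molecules at ωB97M-V/def2-TZVP//B3LYP-D3(BJ)/def2-SVP in the gas phase was 3.4 kcal/mol too high. The product side is reached with a reaction energy of -42.3 kcal/mol in electronic energy between the separate, relaxed molecules of the two sides at ωB97M-V/def2-TZVP//B3LYP-D3(BJ)/def2-SVP in the gas phase. The blind forecast of -36.0 kcal/mol for the reaction energy in electronic energy between the separate, relaxed molecules of the two sides at ωB97M-V/def2-TZVP//B3LYP-D3(BJ)/def2-SVP in the gas phase was 6.3 kcal/mol too high.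

From where else can one count? The two partners form a complex on the way, and from there the calculation finds a barrier of 18.3 kcal/mol in electronic energy above the complex of the two partners at ωB97M-V/def2-TZVP//B3LYP-D3(BJ)/def2-SVP in the gas phase. At the geometry's own level, counted from the complex of the two partners the barrier in electronic energy at B3LYP-D3(BJ)/def2-SVP in the gas phase is 1.9 kcal/mol higher than counted from the separated molecules. Keep basis-set superposition in mind: with a double-zeta basis, partners that sit close use each other's basis functions, so the complex and the saddle point both come out a few kcal/mol too low relative to the separated molecules.

What do other levels say on the same geometries? Side by side, on the geometries optimised at B3LYP-D3(BJ)/def2-SVP, the saddle point's and those of the minima on both sides, the barrier in electronic energy above the separated molecules in the gas phase comes to 11.0 kcal/mol at B3LYP-D3(BJ)/def2-SVP, 8.8 kcal/mol at PBE0-D3(BJ)/def2-SVP, 12.1 kcal/mol at PBE0-D3(BJ)/def2-TZVP and 18.6 kcal/mol at ωB97M-V/def2-TZVP. Against the geometry's own level, set against B3LYP-D3(BJ)/def2-SVP, PBE0-D3(BJ)/def2-SVP//B3LYP-D3(BJ)/def2-SVP lowers the barrier, counted from the separated molecules, by 2.2 kcal/mol, both in electronic energy in the gas phase. With the other basis, set against B3LYP-D3(BJ)/def2-SVP, PBE0-D3(BJ)/def2-TZVP//B3LYP-D3(BJ)/def2-SVP raises the barrier, counted from the separated molecules, by 1.1 kcal/mol, both in electronic energy in the gas phase.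

What does a surrounding medium do to the count? For toluene, going from the gas phase to the SMD (solvation model based on density) continuum model of toluene at B3LYP-D3(BJ)/def2-SVP, in electronic energy, moves the barrier, counted from the separated molecules, by 0.6 kcal/mol, which counts as about the same. For acetonitrile, going from the gas phase to a conductor-like polarizable continuum model of acetonitrile at B3LYP-D3(BJ)/def2-SVP, in electronic energy, raises the barrier, counted from the separated molecules, by 1.5 kcal/mol.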